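The structures of `C[CH2:3][OH:4].FC(F)(F)[C:6](c1ccccc1Cl)=[O:7]>>C[CH:3]=[O:4].FC(F)(F)[C@H:6](c1ccccc1Cl)[OH:7]` place a methyl group and the hydroxyl oxygen O4 on C3, and a trifluoromethyl group, an ortho-chlorinated phenyl ring and the carbonyl oxygen O7 on C6. The step drawn here, read from left to right, is an uncatalysed transfer of two hydrogens from an alcohol to a carbonyl group. As drawn, H3-C3 and O4-H4 break, and H3-C6 and H4-O7 form; C3-O4 rises to a double bond and C6-O7 drops to a single bond.

The forecaster reasoned that no metal or acid would polarize the carbonyl group here. It reasoned that H3 would have to cross between two carbons held close by no bond. It thought that charge separation at the transition state would go unstabilized. The trifluoromethyl group should make C6 unusually electrophilic, and the ortho chlorine should add a little more pull. The methyl group on C3 was thought to stabilize positive character developing there. The forecaster concluded that these groups should lower the barrier relative to simple unactivated partners. Turning ethanol into acetaldehyde should cost energy. The forecaster reasoned that the trifluoromethyl group would strongly destabilize the carbonyl form of the ketone. Reducing this ketone should then release more energy than reducing an ordinary one. Acetaldehyde would have only a methyl substituent to stabilize it. The forecaster concluded that the balance would favour the products.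

From here on, energies are given in electronic energy at ωB97M-V/def2-TZVP//B3LYP-D3(BJ)/def2-SVP in the gas phase and a barrier is counted from the separated molecules, unless something else is named. The calculation places the saddle point at a barrier of 22.3 kcal/mol at ωB97M-V/def2-TZVP//B3LYP-D3(BJ)/def2-SVP in the gas phase, in electronic energy, above the separated molecules. The blind forecast of 38.0 kcal/mol for the barrier in electronic energy above the separated molecules at ωB97M-V/def2-TZVP//B3LYP-D3(BJ)/def2-SVP in the gas phase lies 15.7 kcal/mol over the calculated value.

The same saddle point carries other numbers. Adding the vibrational ground state brings a barrier of 19.3 kcal/mol at ωB97M-V/def2-TZVP//B3LYP-D3(BJ)/def2-SVP in the gas phase, in electronic energy with zero-point energy, above the separated molecules. The next kind of energy yields a barrier of 18.7 kcal/mol at ωB97M-V/def2-TZVP//B3LYP-D3(BJ)/def2-SVP in the gas phase, in enthalpy, above the separated molecules. Passing to free energy gives a barrier of 32.0 kcal/mol at ωB97M-V/def2-TZVP//B3LYP-D3(BJ)/def2-SVP in the gas phase, in free energy (harmonic, 1 atm), above the separated molecules. Grimme's treatment of the low modes gives a barrier of 32.6 kcal/mol at ωB97M-V/def2-TZVP//B3LYP-D3(BJ)/def2-SVP in the gas phase, in free energy (low modes after Grimme, 1 atm), above the separated molecules. For dissolved species, the standard state of a free energy is a solute at unit molar concentration. That choice of state gives a barrier of 30.1 kcal/mol at ωB97M-V/def2-TZVP//B3LYP-D3(BJ)/def2-SVP in the gas phase, in free energy (harmonic, 1 M), above the separated molecules. With the low modes treated after Grimme, the figure is a barrier of 30.7 kcal/mol at ωB97M-V/def2-TZVP//B3LYP-D3(BJ)/def2-SVP in the gas phase, in free energy (low modes after Grimme, 1 M), above the separated molecules.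

The count also depends on its zero. The minimum at the reactant end of the path is the complex of the two partners, and from it the calculation counts a barrier of 29.5 kcal/mol at ωB97M-V/def2-TZVP//B3LYP-D3(BJ)/def2-SVP in the gas phase, in electronic energy, above the complex of the two partners. From that same minimum, the free-energy count reaches a barrier of 26.6 kcal/mol at ωB97M-V/def2-TZVP//B3LYP-D3(BJ)/def2-SVP in the gas phase, in free energy (low modes after Grimme, 1 atm), above the complex of the two partners.

The step has a -10.9 kcal/mol reaction energy at ωB97M-V/def2-TZVP//B3LYP-D3(BJ)/def2-SVP in the gas phase, in electronic energy, between the minima at the two ends of the path. The geometry method returns a -11.2 kcal/mol reaction energy at B3LYP-D3(BJ)/def2-SVP in the gas phase, in electronic energy, between the minima at the two ends of the path. The separated molecules give a -9.7 kcal/mol reaction energy at ωB97M-V/def2-TZVP//B3LYP-D3(BJ)/def2-SVP in the gas phase, in electronic energy, between the separate, relaxed molecules of the two sides. Concerning the balance of the two sides, the blind forecast of -7.0 kcal/mol for the reaction energy in electronic energy between the separate, relaxed molecules of the two sides at ωB97M-V/def2-TZVP//B3LYP-D3(BJ)/def2-SVP in the gas phase lies 2.7 kcal/mol over the calculated value.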